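The phenyl member: `C[C:2]1(C)[O:1][CH:9]=[C:5]1c1ccccc1>>C[C:2](C)=[C:5](c1ccccc1)[CH:9]=[O:1]`. The trifluoroacetyl member: `C[C:2]1(C)[O:1][CH:9]=[C:5]1C(=O)C(F)(F)F>>C[C:2](C)=[C:5](C(=O)C(F)(F)F)[CH:9]=[O:1]`. As drawn, from left to right, either reaction is a four-electron ring opening of a 2H-oxete.

Both reactions start from a four-membered ring of one oxygen and three carbons. Going round the ring, O1 is bonded to C2, C2 to C5, C5 to C9 through the ring's double bond, and C9 back to O1. C2 carries two methyl groups and C9 carries one hydrogen. One bond breaks, O1-C2, and no new bond forms between atoms that were apart. The rest of the ring reorganises: C5-C2 rises to a double bond, C9-C5 drops to a single bond, and O1-C9 rises to a double bond.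

The one thing that changes between the two is the group on C5. In the phenyl member it is a benzene ring; in the trifluoroacetyl member it is a ketone carbonyl carrying a trifluoromethyl group, bonded to C5 through the carbonyl carbon. Either group sits directly on a ring carbon whose bonds change, next to C2, one end of the bond that breaks. Each product is an open chain: C9 and O1 make an aldehyde, and C5 carries that aldehyde, the varied group and a double bond to C2, which keeps its two methyl groups.

The geometries come from B3LYP-D3(BJ)/def2-SVP for both levels; a gap is called only where it is larger than 1.0 kcal/mol; for either member a barrier is the height above the reactant at its lowest located minimum; the barriers are given in electronic energy, in the gas phase. At B3LYP-D3(BJ)/def2-SVP, the phenyl member has a barrier of 24.5 kcal/mol and the trifluoroacetyl member one of 18.9 kcal/mol; the gap is 5.6 kcal/mol, and the lower barrier is the trifluoroacetyl member's. At B3LYP-D3(BJ)/def2-TZVP the calculation gives 22.8 kcal/mol for the phenyl member and 17.4 kcal/mol for the trifluoroacetyl member; between the two lies a gap of 5.4 kcal/mol, the trifluoroacetyl member being the lower. The phenyl member's barrier moves by -1.7 kcal/mol from B3LYP-D3(BJ)/def2-SVP to B3LYP-D3(BJ)/def2-TZVP, the trifluoroacetyl member's by -1.5 kcal/mol; the gap between the two, counted as the trifluoroacetyl member's barrier less the phenyl member's, changes from -5.6 kcal/mol to -5.4 kcal/mol, by 0.2 kcal/mol. Across 368 counted pairs of 264 reactions in this class, 1.8 kcal/mol is the median size of a barrier's move and 0.3 kcal/mol that of a gap's; eight of ten gaps move by 0.6 kcal/mol or less; of the 296 pairs whose gap is called at B3LYP-D3(BJ)/def2-SVP, the order at B3LYP-D3(BJ)/def2-TZVP is the same in 291, the reverse in none and too close to call in 5; this pair is among those counted. Turning to a further pair of the class, carry the gap over from B3LYP-D3(BJ)/def2-SVP to B3LYP-D3(BJ)/def2-TZVP unchanged and allow 0.6 kcal/mol, which covers eight cases of ten; the barriers themselves move at least twice as far: 1.8 kcal/mol in the median against 0.3 kcal/mol; these numbers leave aside how near either level comes to the truth. Worked on this pair: a move of 0.2 kcal/mol, within the allowance of 0.6 kcal/mol; the pair's order holds: the trifluoroacetyl member has the lower barrier at B3LYP-D3(BJ)/def2-SVP and at B3LYP-D3(BJ)/def2-TZVP.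

How often such an estimate holds was counted on some computed cases of the class; for further cases it may hold less often.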